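The reaction as drawn is `O=S(NCc1ccc(C)cc1)(/[CH:9]=[CH:6]/c1ccc(c(O)c1)O)=O.[CH:3]1[CH:2]=[CH:8]C[CH:5]=1>>c1c(CNS([C@@H:9]2[C@@H:5]3C[C@@H:8]([CH:2]=[CH:3]3)[C@H:6]2c2ccc(O)c(c2)O)(=O)=O)ccc(c1)C`. In the substrate, the alkene C9-C6 is drawn trans. C9 bears the sulfonyl group, whose nitrogen carries a methylbenzyl group, and C6 bears an aryl ring with two hydroxyl groups. The cyclopentadiene has double bonds at C8-C2 and C3-C5, and a methylene group joins C8 and C5. Two bonds form, C6-C8 and C9-C5. In the drawn product, C9-C6 becomes single, C8-C2 and C3-C5 each drop to a single bond, and C2-C3 turns into a double bond. Read left to right, the step is a Diels-Alder reaction.

The forecaster had the structures, the changing bonds, the method and the questions, but no number. The forecaster reasoned that the sulfonyl group would activate the alkene mainly through induction. The forecaster judged this group to be a weaker activator than a carbonyl or nitro group. The electron-rich aryl ring was thought to work against this activation. The forecaster expected conjugation between that ring and the alkene to be partly lost at the transition state. The substituents on both alkene carbons should also impede the approaching diene. The barrier should therefore lie clearly above that of a simple vinyl sulfone and below that of unactivated ethylene. The forecaster assumed that contact between the ring and the diene would hold the reactants together and add somewhat to the barrier.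

For the geometry, the forecaster reasoned that the aryl ring at one end and the sulfonyl group at the other would polarise the alkene. The forecaster judged C6 to be the more electrophilic terminus, with charge from the diene gathering on C9. That should favour early bonding at C6. The aryl group on C6 was thought to temper this imbalance. The forecaster concluded that C6-C8 would be the shorter new bond and C9-C5 the longer one.

Energies and structures come from OrbMol v2, which is a neural network potential. The potential stands in for ωB97M-V/def2-TZVPD. Geometries and energies both include a correction from a small network taught on related steps at the potential's target DFT level. The measure is gas-phase electronic energy, from the partners' complex. This step has a -23.9 kcal/mol reaction energy, between the minima at either end. For the climb to the saddle point, the calculation gives an activation barrier of 20.0 kcal/mol; the blind guess of 21.0 kcal/mol for the barrier was 1.0 kcal/mol too high. Only one starting arrangement and conformer of the partners was followed.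

The charges and the Wiberg bond orders were computed with GFN2-xTB. The two new bonds show C6-C8 with a bond order of 0.28 at the transition state and C9-C5 with a bond order of 0.33. The alkene bond shows C9-C6 with a bond order of 1.48. Around the cyclopentadiene unit, the optimised structure shows C8-C2 with a bond order of 1.49, C2-C3 with a bond order of 1.39 and C3-C5 with a bond order of 1.46.

The product contains C6-C8 measuring 1.57 Å at the product end of the path and C9-C5 measuring 1.56 Å at the product end. The saddle point has C6-C8 at 2.26 Å in the transition structure; the forecast of 2.17 Å for C6-C8 was 0.09 Å too short. Beside it, the same structure holds C9-C5 measuring 2.20 Å in the transition structure; the forecast of 2.30 Å for C9-C5 was 0.10 Å too long. The guess that C6-C8 would be the shorter new bond did not hold. The sulfonyl group on the alkene lies away from the diene (exo), and the other approach is not told here.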